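The bonds to be made and broken stand in `Cc1cc(Cl)c[c:6]([N:3]=[N+:2]=[N-:7])[n:4]1>>Cc1cc(Cl)c[c:6]2[n:3][n:2][n:7][n:4]12`: N4-N7 forms, and as drawn no bond breaks. N7 is the terminal nitrogen of the azide chain, and N4 is the nitrogen of the six-membered ring.

Which ring does the new bond make? N4 is bonded to C6, and C6 carries the chain through N3, then N2, then N7. Joining N7 to N4 therefore gives a five-membered ring of C6, N3, N2, N7 and N4, fused to the six-membered ring. The methyl group sits on the other carbon bonded to N4, the chlorine on the carbon across the ring from N4, and both stay in those places on the two sides of the arrow. The reactant is drawn with a formal positive charge on N2 and a formal negative charge on N7; the product is drawn with no formal charges.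

The step drawn here, read from left to right, is an azide-tetrazole ring closure.

The saddle point and the minima on both sides were optimised at B3LYP-D3(BJ)/def2-SVP, and every other level here is a single point on those geometries. Two questions are open. How high is the barrier at the level of the geometry, and how far does the number differ at the other levels?

The geometry's own level comes up for the opening question. Here the level is B3LYP-D3(BJ)/def2-SVP in the gas phase, energies are told in electronic energy and a barrier is measured from the reactant at its lowest located minimum, save where something else is named. The step has a barrier of 20.1 kcal/mol above the reactant at its lowest located minimum, in electronic energy at B3LYP-D3(BJ)/def2-SVP in the gas phase. Its two ends are separated by a 0.4 kcal/mol reaction energy between the reactant and the product, each at its lowest located minimum, in electronic energy at B3LYP-D3(BJ)/def2-SVP in the gas phase.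

What does a change of basis set alone give? The next level has the name of the geometry's own level with a new basis set, and the step has a barrier of 20.1 kcal/mol above the reactant at its lowest located minimum, in electronic energy at B3LYP-D3(BJ)/def2-TZVP//B3LYP-D3(BJ)/def2-SVP in the gas phase. For the two ends there is a 0.9 kcal/mol reaction energy between the reactant and the product, each at its lowest located minimum, in electronic energy at B3LYP-D3(BJ)/def2-TZVP//B3LYP-D3(BJ)/def2-SVP in the gas phase. Going from B3LYP-D3(BJ)/def2-SVP to B3LYP-D3(BJ)/def2-TZVP//B3LYP-D3(BJ)/def2-SVP, in electronic energy in the gas phase, moves the barrier, counted from the reactant at its lowest located minimum, by 0.0 kcal/mol: the two values count as about the same.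

And a change of the functional, on the basis set of the geometry's own level? The step now has a barrier of 21.5 kcal/mol above the reactant at its lowest located minimum, in electronic energy at ωB97X-D/def2-SVP//B3LYP-D3(BJ)/def2-SVP in the gas phase. For the two ends there is a -3.6 kcal/mol reaction energy between the reactant and the product, each at its lowest located minimum, in electronic energy at ωB97X-D/def2-SVP//B3LYP-D3(BJ)/def2-SVP in the gas phase. Going from B3LYP-D3(BJ)/def2-SVP to ωB97X-D/def2-SVP//B3LYP-D3(BJ)/def2-SVP, in electronic energy in the gas phase, raises the barrier, counted from the reactant at its lowest located minimum, by 1.4 kcal/mol. Outside that comparison, ωB97M-V/def2-TZVP, which benchmarks usually find more accurate, gives this step a reaction energy of -4.8 kcal/mol on the same geometries. In electronic energy the step is therefore downhill, not uphill.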